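Look at `C[C:6]#[N+:9][CH2-:5].C1[CH:4]=[CH:2]1>>C[C:6]1=[N:9][CH2:5][C@@H:2]2C[C@H:4]12`: which bonds, named by their atom labels, have to be made, and which broken?

The step drawn here, read from left to right, is a 1,3-dipolar cycloaddition of a nitrile ylide to an alkene.

Two bonds form, C6-C4 and C5-C2. Broken outright? None. What stands on the left? The nitrile ylide carries a positive formal charge on N9 and a negative one on C5, and a carbon-nitrogen triple bond joins N9 to C6. C6 bears a methyl group, and C5 is a methylene end with two hydrogens. The alkene is cyclopropene, a three-membered ring. Its double bond is C4-C2, and each of these two atoms bears one hydrogen. And on the right? The product is a single neutral molecule, a five-membered ring fused to a three-membered ring. C4-C2 drops to a single bond, and it is the bond that the two rings share. The carbon-nitrogen triple bond of the ylide is drawn as a double bond in the product.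

Geometries, harmonic frequencies and energies are all computed at B3LYP-D3(BJ)/def2-SVP in the gas phase; the two reaction energies told here are taken between the separate, relaxed molecules of the two sides, as the product side's energy less the reactant side's; in this class two molecules become one. This step has an electronic reaction energy of -98.9 kcal/mol; with zero-point energy it stands at -92.0 kcal/mol: a correction of +6.9 kcal/mol. Every vibration keeps some energy even at absolute zero, its zero-point energy; where two molecules join, part of their translation and rotation turns into new vibrations, which add to the product side's zero-point energy. For the 22,029 computed steps of whatever class in which two molecules become one, the largest with 28 non-hydrogen atoms, around a median of +4.5 kcal/mol, four in five of the corrections lie from +3.4 kcal/mol to +5.6 kcal/mol; for a similar step of a class not counted here: add 4.5 kcal/mol to its electronic reaction energy; margin 1.1 kcal/mol. That margin comes from the classes counted, most of them cycloadditions, and holds less often outside them. Narrowed to this class (262 counted steps) the median correction is +6.1 kcal/mol and four in five fall between +5.6 kcal/mol and +6.6 kcal/mol; this step's own correction lies over that range. With the class known, add 6.1 kcal/mol to a further step's electronic reaction energy to get the one with zero-point energy, with a margin of 0.5 kcal/mol, that range's farthest reach from its median; it is the correction's spread that the margin measures: how accurate the reaction energy is at this level is another matter. On this step the coarser rule gives -94.4 kcal/mol against -92.0 kcal/mol computed: 2.4 kcal/mol apart, outside the coarser rule's margin of 1.1 kcal/mol. With the class known, -98.9 kcal/mol plus 6.1 kcal/mol comes to -92.8 kcal/mol, which leaves 0.8 kcal/mol to the computed -92.0 kcal/mol, outside the class's margin of 0.5 kcal/mol; here the class's rule comes nearer.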